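In `Clc1ccc([N:3]=[N+:6]=[N-:2])cc1.C[C:4]([N+](=O)[O-])=[CH2:8]>>C[C@:4]1([N+](=O)[O-])[N:2]=[N:6][N:3](c2ccc(Cl)cc2)[CH2:8]1` the bonds to be made are N3-C8 and N2-C4, and two drawn double bonds have to give up one bond each. As drawn, from left to right, this step is a 1,3-dipolar cycloaddition of an azide to an alkene.

On the left stand two molecules. The azide carries a chain of three nitrogens, N3, N6 and N2, with N3 bonded to an aromatic ring that bears chlorine para to it; as drawn, N6 has a formal positive charge and N2 a formal negative one. The alkene is a nitroalkene: C4 bears a methyl group and a nitro group, and C8 is a methylene end with two hydrogens. N3-C8 is a new bond, joining the aryl-bearing nitrogen of the azide to the methylene end. N2-C4 is a new bond, joining the terminal nitrogen to the carbon with the methyl and nitro groups. N3-N6 drops to a single bond, and C8-C4 drops to a single bond. On the right stands one molecule, built on a five-membered ring of three nitrogens and two carbons. The one double bond of that ring lies between N2 and N6, and neither atom bears a formal charge as drawn. N3 in the product has three single bonds, to N6, C8 and the chlorinated aromatic ring. C4 has four different neighbours, N2, C8, the methyl group and the nitro group, and is drawn as a stereocentre of one configuration.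

By reaction energy is meant the difference between the separate, relaxed molecules of the two sides; the comparison is of electronic energies in the gas phase; the geometries come from B3LYP-D3(BJ)/def2-SVP and stay the same at both levels. The reaction energy of this step is -20.0 kcal/mol at B3LYP/def2-SVP, -26.9 kcal/mol at B3LYP-D3(BJ)/def2-SVP, a shift of -6.9 kcal/mol. Over 636 counted steps of this class, the same change of level shifts the reaction energy by -7.5 kcal/mol in the median, by -9.2 kcal/mol to -6.0 kcal/mol in eight of ten; this step is among those counted and lies inside that span. With a further step of this class in hand, the class's rule gives its reaction energy at B3LYP-D3(BJ)/def2-SVP as the one at B3LYP/def2-SVP less 7.5 kcal/mol, give or take 1.7 kcal/mol (how far the span above reaches from its median); that margin is on the change of level alone. For this step the rule yields -20.0 kcal/mol less 7.5 kcal/mol, that is -27.5 kcal/mol, against -26.9 kcal/mol at B3LYP-D3(BJ)/def2-SVP; the difference, 0.6 kcal/mol, is inside the margin.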